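`C=CC[N+:3](=[CH2:4])[O-:9].FC(F)(F)[C:6]#[CH:2]`

C4-C2 forms and O9-C6 forms: these are the two new bonds in every member of this series. C4 is the methylene carbon on N3, O9 is the oxygen on N3, and C2 and C6 are the two ends of a triple bond. C4-N3 drops to a single bond, and C2-C6 ends as the double bond of the product ring. C6 carries the trifluoromethyl group and C2 a hydrogen, so the oxygen ends up on the carbon with the trifluoromethyl group. The allyl member shows all of this: `C=CC[N+:3](=[CH2:4])[O-:9].FC(F)(F)[C:6]#[CH:2]>>C=CC[N:3]1[CH2:4][CH:2]=[C:6](C(F)(F)F)[O:9]1`. At the transition state the reacting atoms N3, C4, C2, C6 and O9 form a ring of five atoms in all members.

What differs from member to member? The partner `C#CC(F)(F)F` stays the same. The other molecule changes in one place, the group on N3: `C=CC[N+:3](=[CH2:4])[O-:9]`, `[CH2:4]=[N+:3]([O-:9])CC(=O)OC`, `[CH2:4]=[N+:3]([O-:9])C1CC1`, `[CH2:4]=[N+:3]([O-:9])CC` and `[CH2:4]=[N+:3]([O-:9])c1ccccc1`. That group stands on a reacting atom and lies outside the ring that closes. The drawn structures divide the members into two groups. In the allyl, (methoxycarbonyl)methyl and ethyl members, the atom bonded to N3 is a methylene carbon, and attached to it are a carbon-carbon double bond, an ester group and a methyl end, in that order. In the cyclopropyl and phenyl members, the atom bonded to N3 is a ring carbon, in a three-membered ring and a six-membered ring.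

How high is the barrier in each member? Barriers are counted from the separated molecules; unless something else is named they are given in electronic energy, in the gas phase, at ωB97M-V/def2-TZVP//B3LYP-D3(BJ)/def2-SVP. For two of the members with a methylene carbon on N3, the barrier in electronic energy above the separated molecules at ωB97M-V/def2-TZVP//B3LYP-D3(BJ)/def2-SVP in the gas phase for the allyl member, 7.6 kcal/mol, and that for the (methoxycarbonyl)methyl member, 6.7 kcal/mol, are about the same. Setting a ring carbon beside a methylene carbon, the barrier in electronic energy above the separated molecules at ωB97M-V/def2-TZVP//B3LYP-D3(BJ)/def2-SVP in the gas phase for the cyclopropyl member, 8.9 kcal/mol, and that for the ethyl member, 8.6 kcal/mol, are about the same. For the remaining member, the lowest barrier in electronic energy above the separated molecules at ωB97M-V/def2-TZVP//B3LYP-D3(BJ)/def2-SVP in the gas phase in the series is 5.5 kcal/mol, for the phenyl member. The series as a whole covers a range of 3.4 kcal/mol between the lowest and the highest value of the barrier in electronic energy above the separated molecules at ωB97M-V/def2-TZVP//B3LYP-D3(BJ)/def2-SVP in the gas phase in the series.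

How far have the new bonds come at the saddle point? The bond orders are of Wiberg's kind, in the IAO basis and the charges are IAO charges, at B3LYP-D3(BJ)/def2-SVP. The transition state is early in all five members. In the two members with a ring carbon on N3, on average the two forming bonds stand at 30% of their change in bond order at the transition state of the cyclopropyl member, and on average the two forming bonds stand at 27% of their change in bond order at the transition state of the phenyl member.

How evenly do C4-C2 and O9-C6 change? Among the members with a methylene carbon on N3, the calculation finds a synchronicity of 0.92 at the transition state of the allyl member, a synchronicity of 0.91 at the transition state of the (methoxycarbonyl)methyl member and a synchronicity of 0.91 at the transition state of the ethyl member. The two with a ring carbon on N3 have a synchronicity of 0.87 at the transition state of the cyclopropyl member and a synchronicity of 0.90 at the transition state of the phenyl member.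

One quantity remains: the energy of the whole step, from the two separate molecules to the closed ring. For that step the calculation places the members in rising order of the reaction energy in electronic energy between the separate, relaxed molecules of the two sides at ωB97M-V/def2-TZVP//B3LYP-D3(BJ)/def2-SVP in the gas phase: the (methoxycarbonyl)methyl member, -57.9 kcal/mol, and the phenyl member, -57.9 kcal/mol, about the same; the allyl member, -56.2 kcal/mol, and the cyclopropyl member, -55.6 kcal/mol, about the same; the ethyl member, -54.2 kcal/mol.

Does the reaction energy go along with the barrier here?

Among the five members, in every pair that differs in both, the lower barrier in electronic energy above the separated molecules at ωB97M-V/def2-TZVP//B3LYP-D3(BJ)/def2-SVP in the gas phase goes with the lower reaction energy between the separate, relaxed molecules of the two sides; in two further pairs the barrier differs though the reaction energy does not.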